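Exam question: how high is the barrier of the step below, what is its reaction energy, and how far do these numbers differ from one level of theory to another?

In the reactant, on the left of `C[SiH:5](C)[CH2:7]/[CH:6]=[CH:3]/c1ccc([N+](=O)[O-])cc1>>C[SiH:5](C)[C@@H:3](c1ccc([N+](=O)[O-])cc1)[CH:6]=[CH2:7]`, Si5 carries two methyl groups and a hydrogen atom and is bonded to the methylene carbon C7. C7 is joined to C6, and C6 is double-bonded to C3, which carries the para-nitrophenyl ring. On the right, C3 bears silicon, hydrogen, the aryl ring and a vinyl group made of C6 and C7. Reading across the arrow, Si5-C3 forms and Si5-C7 breaks. C7-C6 rises to a double bond and C6-C3 drops to a single bond. The silicon atom leaves one end of the three-carbon chain and arrives at the other end.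

The step drawn here, read from left to right, is a 1,3-silyl shift of an allylsilane.

What does the saddle point between these two structures cost in energy? Does the product lie above or below the reactant? And how much of each answer depends on the level?

The level is B3LYP-D3(BJ)/def2-SVP in the gas phase and the energies are given in electronic energy, unless something else is named; a barrier is counted from the reactant at its lowest located minimum. The saddle point and the minima on both sides were optimised at B3LYP-D3(BJ)/def2-SVP, and every further level in this answer is a single point on those geometries. On that surface the step has a 45.6 kcal/mol barrier in electronic energy above the reactant at its lowest located minimum at B3LYP-D3(BJ)/def2-SVP in the gas phase. Between its two sides the calculation finds a reaction energy of 5.5 kcal/mol in electronic energy between the separate, relaxed molecules of the two sides at B3LYP-D3(BJ)/def2-SVP in the gas phase.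

The next question is what the same geometries give with the same basis set and the dispersion term removed. The single point on the saddle point yields a 48.9 kcal/mol barrier in electronic energy above the reactant at its lowest located minimum at B3LYP/def2-SVP//B3LYP-D3(BJ)/def2-SVP in the gas phase. The two sides are separated by a reaction energy of 8.8 kcal/mol in electronic energy between the separate, relaxed molecules of the two sides at B3LYP/def2-SVP//B3LYP-D3(BJ)/def2-SVP in the gas phase. At B3LYP-D3(BJ)/def2-SVP, in electronic energy, the D3(BJ) dispersion term lowers the barrier, counted from the reactant at its lowest located minimum, by 3.2 kcal/mol.

A change of both functional and basis set comes next. The same saddle point now has a 45.0 kcal/mol barrier in electronic energy above the reactant at its lowest located minimum at M06-2X/6-311+G(d,p)//B3LYP-D3(BJ)/def2-SVP in the gas phase. For the two sides the single points yield a reaction energy of 3.5 kcal/mol in electronic energy between the separate, relaxed molecules of the two sides at M06-2X/6-311+G(d,p)//B3LYP-D3(BJ)/def2-SVP in the gas phase. How far is this barrier from the one on the optimised surface? Going from B3LYP-D3(BJ)/def2-SVP to M06-2X/6-311+G(d,p)//B3LYP-D3(BJ)/def2-SVP, in electronic energy in the gas phase, moves the barrier, counted from the reactant at its lowest located minimum, by 0.7 kcal/mol, which counts as about the same.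

The remaining level keeps the geometries once more and brings another functional and another basis set. Its single point on the saddle point gives a 47.2 kcal/mol barrier in electronic energy above the reactant at its lowest located minimum at ωB97X-D/def2-TZVP//B3LYP-D3(BJ)/def2-SVP in the gas phase. Reactant and product are separated by a reaction energy of 4.3 kcal/mol in electronic energy between the separate, relaxed molecules of the two sides at ωB97X-D/def2-TZVP//B3LYP-D3(BJ)/def2-SVP in the gas phase. And what is the shift against the geometry's own level here? Going from B3LYP-D3(BJ)/def2-SVP to ωB97X-D/def2-TZVP//B3LYP-D3(BJ)/def2-SVP, in electronic energy in the gas phase, raises the barrier, counted from the reactant at its lowest located minimum, by 1.6 kcal/mol.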